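What could a forecaster see in this case? It had the structures and the bonds that change, but none of the calculated numbers. The step as drawn is `c1c(c2c(oc1=O)c(c(O)cc2)C[N:5]([C@H](C(O)=O)C)CCC[CH2:2][Br:9])-c1ccccc1>>c1(O)c(C[N+:5]2([C@H](C(=O)O)C)CCC[CH2:2]2)c2c(c(cc(o2)=O)-c2ccccc2)cc1.[Br-:9]`. What happens here is a ring closure in which an amine displaces bromide from its own chain. In the reactant, N5 carries three carbon substituents: the carbon bearing the methyl and carboxylic acid groups, a chain of four carbons that ends in C2 and Br9, and a methylene linked to a fused ring system with a phenol hydroxyl. Two bonds change: N5-C2 forms and C2-Br9 breaks. The product holds a five-membered ring of one nitrogen and four carbons. In the product N5 bears a formal positive charge, and bromide stands apart as an anion.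

The forecaster reasoned that a neutral molecule would become an ion pair here. It argued that nothing in the gas phase would pay for this separation of charge. The forecaster judged that the tether would place the nitrogen lone pair opposite the departing bromide at small cost. It expected the groups on N5 to hinder the attack. A neighbouring hydroxyl should steady the departing bromide, the forecaster's reasoning ran, and the attraction within the ion pair should help too. The forecaster concluded that these effects would balance at one figure for the free energy barrier. For the geometry it pictured a late transition state. It expected the carbon-bromine bond to be stretched well beyond its normal length. The forecaster reasoned that the N5-C2 bond would be fairly short there, though clearly longer than in the product.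

Both energies and geometries are those of OrbMol v2, a neural network potential. Barriers start from the path's first minimum, in gas-phase free energy (298 K and 1 atm, low modes after Grimme).

On the height of the step, the computation yields a barrier that comes to 25.1 kcal/mol. The blind guess of 24.0 kcal/mol for the barrier ended up 1.1 kcal/mol too low. The comparison of the two sides comes to a reaction energy of 2.5 kcal/mol from start to end of the path, the products staying together as an ion pair. The path began from one starting conformer.

How do the two changing bonds look at the transition state? For the carbon-bromine bond, the computation gives C2-Br9 at 1.96 Å at the reactant end of the path and C2-Br9 at 2.48 Å at the transition state. The guess of 2.55 Å for C2-Br9 lay 0.07 Å too long. In what comes next, Wiberg bond orders are those of GFN2-xTB. The calculation pairs a C2-Br9 bond order of 0.57 at the transition state with an N5-C2 bond order of 0.28. For the bond to nitrogen, the optimised structures have N5-C2 at 1.54 Å at the product end of the path and N5-C2 at 2.13 Å in the transition state. The forecast of 2.05 Å for N5-C2 turned out 0.08 Å too short. By both the lengths and the bond orders, the transition state lies earlier than the forecaster pictured. The potential stands in for ωB97M-V in def2-TZVPD. The uphill reaction energy belongs to the gas phase. A polar solvent stabilises the ammonium and bromide ions, and there such a ring closure runs downhill.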